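`C[C@@H:1]1[CH2:7][C:8](CC#N)=[N:6]1>>C/[CH:1]=[N:6]/[C:8](CC#N)=[CH2:7]`

`C[Si](C)(C)C[C:8]1=[N:6][C@H:1](C)[CH2:7]1>>C[Si](C)(C)C[C:8](=[CH2:7])/[N:6]=[CH:1]/C`

As drawn, from left to right, either reaction is a four-electron ring opening of a 1-azetine.

One thing differs between the two structures: the group on C8. The cyanomethyl member carries a methylene with a cyano group on it there, and the (trimethylsilyl)methyl member a methylene with a trimethylsilyl group on it. Everything else is shared. Each reactant has a four-membered ring of one nitrogen and three carbons, with one double bond in it. C1 bears a methyl group and a hydrogen and is joined to N6 and C7; C7 is a ring methylene; C8 is joined to C7 and double-bonded to N6. In both members one bond breaks, C7-C1, and no new bond forms between atoms that were apart. As drawn, C7-C8 rises to a double bond, N6-C1 rises to a double bond, and C8-N6 drops to a single bond. The varied group stands on C8, which is neither end of the broken bond but the direct neighbour of C7. Each product is an open chain: C1, still bearing its methyl group, is double-bonded to N6, N6 is singly bonded to C8, and C8 is double-bonded to the terminal methylene C7, with the varied group still on C8.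

Both media are asked on one set of geometries, optimised in the gas phase; a gap is called only where it is larger than 1.0 kcal/mol; either member's barrier starts from the reactant at its lowest located minimum; electronic energy and the level B3LYP-D3(BJ)/def2-SVP hold for every barrier here.

The barriers in the gas phase are 32.1 kcal/mol for the cyanomethyl member and 32.4 kcal/mol for the (trimethylsilyl)methyl member: the two lie 0.3 kcal/mol apart, too close to call.

In a conductor-like polarizable continuum model of acetonitrile, the cyanomethyl member has a barrier of 32.2 kcal/mol and the (trimethylsilyl)methyl member one of 33.3 kcal/mol: the cyanomethyl member has the lower one, by 1.1 kcal/mol.

Between the gas phase and the conductor-like model of acetonitrile the two barriers move by +0.1 kcal/mol (the cyanomethyl member) and +0.9 kcal/mol (the (trimethylsilyl)methyl member); the gap between the two, counted as the (trimethylsilyl)methyl member's barrier less the cyanomethyl member's, changes from +0.3 kcal/mol to +1.1 kcal/mol, by 0.8 kcal/mol.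

For the 399 pairs counted in this class, which 336 reactions make up, 0.4 kcal/mol is the median size of a barrier's move and 0.4 kcal/mol that of a gap's; eight of ten gaps move by 0.9 kcal/mol or less; of the 266 pairs whose gap is called in the gas phase, the order is kept in the conductor-like model of acetonitrile by 248, turned round by none and too close to call for 18; this pair is among those counted.

Where a further pair of the class comes in, the gap in the conductor-like model of acetonitrile is estimated as the gap in the gas phase, plus or minus 0.9 kcal/mol in eight cases of ten; the barriers themselves move no further in this class: 0.4 kcal/mol in the median against 0.4 kcal/mol; none of these numbers says how accurate the continuum model is.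

With 0.8 kcal/mol, the move of this pair's gap lies within the 0.9 kcal/mol that eight of ten keep; in the gas phase the two are too close to call; in the conductor-like model of acetonitrile the cyanomethyl member has the lower barrier.

How often such an estimate holds was counted on some computed cases of the class; for further cases it may hold less often.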